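`[H]/N=[C:2](\C)[N+:5](=[CH2:4])/[CH:3]=[CH:7]\[CH2-:8]`

Two bonds are at stake in this step, C8-C2 to be made and C2-N5 to be broken: `[H]/N=[C:2](\C)[N+:5](=[CH2:4])/[CH:3]=[CH:7]\[CH2-:8]>>[H]/N=[C:2](\C)[CH2:8]/[CH:7]=[CH:3]\[N:5]=[CH2:4]`. What changes in this step is this: a carbon-carbon bond forms and a carbon-nitrogen bond breaks; the class of this step holds steps that start from one molecule, taken from a public data set and computed anew, that share one pattern of such changes with it. The sorting looks at the changing bonds and at which of them share an atom, at nothing beyond in the molecule; the members hold up to 10 non-hydrogen atoms. The starting molecule is an open chain with no ring, and it carries two formal charges as drawn. The plus charge sits on N5, which has three carbon neighbours: C2 and C3 by single bonds, and C4 by a double bond. C4 is a methylene end with two hydrogens. The minus charge sits on C8, the methylene carbon at the far end of the chain. Between N5 and C8 stand C3 and C7, each with one hydrogen and joined to each other by a double bond. C2 is the carbon that changes partners: it bears a methyl group and a double bond to a nitrogen carrying one hydrogen, and its only link to the chain is through N5. In the product, C2 is bonded to C8, which is a neutral methylene between C2 and C7. N5 bears just C3 and C4 and has no formal charge. Barriers from the minimum at the reactant end of the path, in electronic energy, in the gas phase, on geometries optimised at B3LYP-D3(BJ)/def2-SVP. This step's barrier reads 16.6 kcal/mol at B3LYP/def2-SVP and 15.9 kcal/mol at B3LYP-D3(BJ)/def2-SVP, a move by -0.7 kcal/mol. In its class, 155 steps computed alike, the same change comes to +0.3 kcal/mol in the median and to between -0.3 kcal/mol and +0.8 kcal/mol in eight of ten: this step lies under the lower end of that span. In the median the class hardly moves, by +0.3 kcal/mol: what matters is the allowance; take the barrier at B3LYP/def2-SVP of a next step computed alike and add the median of its class; the barrier at B3LYP-D3(BJ)/def2-SVP should lie within 0.6 kcal/mol of that: it held in eight of ten or more of these steps. This step's own barriers, 16.6 kcal/mol at B3LYP/def2-SVP and 15.9 kcal/mol at B3LYP-D3(BJ)/def2-SVP, differ by 0.7 kcal/mol; the sum with the median, 16.9 kcal/mol, is 1.0 kcal/mol off, outside the allowance; here the barrier at B3LYP/def2-SVP taken as it is lies nearer than the sum. This step belongs to the 155 steps counted.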